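Question: how high is the barrier for adding a methoxyfuran across an aldehyde carbonyl when the carbon next to the carbonyl bears a pentafluorophenyl ring, and how high when it bears a fluorine?

The pentafluorophenyl member, as drawn, is `CO[c:9]1o[cH:2][cH:5][cH:7]1.Fc1c(F)c(F)c(C[CH:1]=[O:6])c(F)c1F>>CO[C@:9]12O[C@H:2]([CH:5]=[CH:7]1)[C@H:1](Cc1c(F)c(F)c(F)c(F)c1F)[O:6]2`. In the furan `CO[c:9]1[cH:7][cH:5][cH:2]o1` the methoxy group stands on C9, an atom that gains a bond, and the ring oxygen links C9 to C2. The aldehyde partner is `[O:6]=[CH:1]Cc1c(F)c(F)c(F)c(F)c1F` in this member and `[O:6]=[CH:1]CF` in the fluoro member. In both aldehydes C1 is the carbonyl carbon and O6 the carbonyl oxygen. C2-C1 forms and C9-O6 forms. C1-O6 drops to a single bond, C2-C5 and C7-C9 drop to single bonds, and C5-C7 rises to a double bond. The furan oxygen then bridges C2 and C9, and C9 carries three oxygens: the methoxy oxygen, the bridging oxygen and O6.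

The one change sits off the reacting atoms, on the carbon joined to C1. That carbon bears either the fluorine or the pentafluorophenyl ring.

The forecaster reasoned that the fluorine would pull strongly on C1 and make the aldehyde a better partner. It reasoned that the pentafluorophenyl ring would pull more weakly through one more bond, but that count is mistaken: the ring is the same number of bonds from C1 as the fluorine it replaces. The forecaster pictured that ring lying face to face over the furan in the endo arrangement. The forecaster argued that this stacked contact should already be present at the transition state. It expected the contact to outweigh the pull of the fluorine and give the pentafluorophenyl member the lower barrier. It also guessed a size for the gap between the two barriers.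

What follows is electronic energy at ωB97M-V/def2-TZVP on geometries from B3LYP-D3(BJ)/def2-SVP in the gas phase, with each barrier counted from the separated molecules, wherever nothing else is named. On the order of the two members, the blind forecast that the pentafluorophenyl member would have the lower barrier does not hold: the barrier in electronic energy above the separated molecules at ωB97M-V/def2-TZVP//B3LYP-D3(BJ)/def2-SVP in the gas phase for the fluoro member, 10.9 kcal/mol, is lower than that for the pentafluorophenyl member, 13.2 kcal/mol. In the calculation, the barrier in electronic energy above the separated molecules at ωB97M-V/def2-TZVP//B3LYP-D3(BJ)/def2-SVP in the gas phase of the pentafluorophenyl member lies 2.3 kcal/mol above that of the fluoro member. The blind forecast of 2.5 kcal/mol for the gap by which the pentafluorophenyl member would lie below the other, both barriers taken in electronic energy above the separated molecules at ωB97M-V/def2-TZVP//B3LYP-D3(BJ)/def2-SVP in the gas phase, came out 4.8 kcal/mol too large.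

Now the two transition states. The changed group stands next to C1. The bond to ask about is C2-C1, and then C9-O6. The bond orders are of Wiberg's kind, in the IAO basis, at B3LYP-D3(BJ)/def2-SVP. At the transition state of the pentafluorophenyl member, C2-C1 is further along than C9-O6. Turning to the other aldehyde, C2-C1 is further along than C9-O6 at the transition state of the fluoro member. Side by side, the two members are about the same in the C2-C1 distance, the C9-O6 distance, the share of its change in bond order that C2-C1 has made and the share of its change in bond order that C9-O6 has made, all at the transition state. As for the place of the saddle point on the path, the transition state is central in both members.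

The step ends at the bridged adduct, `CO[C@@]12C=C[C@@H](O1)[C@H](Cc1c(F)c(F)c(F)c(F)c1F)O2` in one member and `CO[C@]12C=C[C@H](O1)[C@@H](CF)O2` in the other. For these two ends of the path, the reaction energy in electronic energy between the separate, relaxed molecules of the two sides at ωB97M-V/def2-TZVP//B3LYP-D3(BJ)/def2-SVP in the gas phase for the pentafluorophenyl member, -7.1 kcal/mol, is higher than that for the fluoro member, -8.4 kcal/mol. Last comes the level of the geometries, where the barrier in electronic energy above the separated molecules at B3LYP-D3(BJ)/def2-SVP in the gas phase for the pentafluorophenyl member, 9.6 kcal/mol, is higher than that for the fluoro member, 8.0 kcal/mol.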